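In the step `CC(=O)[C:4]#[N+:3][N-:8]C.CCC[C:5]#[N:7]>>CCC[c:5]1[n:8](C)[n:3][c:4](C(C)=O)[n:7]1`, two bonds have to form, C4-N7 and N8-C5, and none is drawn as breaking. C4 carries the acetyl group and is triple-bonded to N3, which bears the formal positive charge; N3 is joined to N8, which bears the formal negative charge and the methyl group. In the other molecule, C5 carries the propyl chain and is triple-bonded to N7. The two new bonds close a ring of five atoms, C4, N3, N8, C5 and N7, and N3-N8, C4-N3 and N7-C5 all stay on as ring bonds of the product. As drawn, from left to right, this step is a 1,3-dipolar cycloaddition of a nitrile imine to a nitrile.

The drawing leaves several things open. How high does the saddle point lie? From which starting point is that height counted, and how far apart do the possible starting points lie? And with the geometries held fixed, how much does the number move from one level of theory to another?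

Before any number, the convention has to be plain: unless something else is named, an energy here is an electronic energy at ωB97M-V/def2-TZVP on geometries from B3LYP-D3(BJ)/def2-SVP in the gas phase, and a barrier is counted from the separated molecules. On that footing the calculation finds a barrier in electronic energy above the separated molecules at ωB97M-V/def2-TZVP//B3LYP-D3(BJ)/def2-SVP in the gas phase that comes to 7.4 kcal/mol.

That figure is tied to the separated molecules. The two molecules also meet in a complex, the minimum at the reactant end of the path, and this minimum is a starting point of its own. The same saddle point, taken from there, shows a barrier in electronic energy above the complex of the two partners at ωB97M-V/def2-TZVP//B3LYP-D3(BJ)/def2-SVP in the gas phase that comes to 14.3 kcal/mol.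

How far apart the two zeros lie can be stated at the level on which the geometries were optimised. Counted from the complex of the two partners the barrier in electronic energy at B3LYP-D3(BJ)/def2-SVP in the gas phase is 9.5 kcal/mol higher than counted from the separated molecules. Keep basis-set superposition in mind: with a double-zeta basis, partners that sit close use each other's basis functions, so the complex and the saddle point both come out a few kcal/mol too low relative to the separated molecules.

For the next comparison the zero stays at the separated molecules, the geometries are left untouched, and only the level of theory is exchanged. On the geometries optimised at B3LYP-D3(BJ)/def2-SVP, the saddle point's and those of the minima on both sides, the barrier in electronic energy above the separated molecules in the gas phase comes to 2.6 kcal/mol at B3LYP-D3(BJ)/def2-SVP, 8.0 kcal/mol at M06-2X/6-311+G(d,p), 7.9 kcal/mol at ωB97X-D/6-311+G(d,p), 5.5 kcal/mol at ωB97X-D/def2-SVP and 7.4 kcal/mol at ωB97M-V/def2-TZVP.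

Three of the other levels can also be set against the level of the geometries, one at a time. Set against B3LYP-D3(BJ)/def2-SVP, M06-2X/6-311+G(d,p)//B3LYP-D3(BJ)/def2-SVP raises the barrier, counted from the separated molecules, by 5.4 kcal/mol, both in electronic energy in the gas phase. Next, set against B3LYP-D3(BJ)/def2-SVP, ωB97X-D/6-311+G(d,p)//B3LYP-D3(BJ)/def2-SVP raises the barrier, counted from the separated molecules, by 5.3 kcal/mol, both in electronic energy in the gas phase. Last of the three, set against B3LYP-D3(BJ)/def2-SVP, ωB97X-D/def2-SVP//B3LYP-D3(BJ)/def2-SVP raises the barrier, counted from the separated molecules, by 2.9 kcal/mol, both in electronic energy in the gas phase.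

The path ends in the ring `CCC[c:5]1[n:7][c:4](C(C)=O)[n:3][n:8]1C`, with the propyl chain on C5, the methyl group on N8 and the acetyl group on C4. The step closes with a reaction energy in electronic energy between the minima at the two ends of the path at ωB97M-V/def2-TZVP//B3LYP-D3(BJ)/def2-SVP in the gas phase that comes to -76.0 kcal/mol. Beside it stands a reaction energy in electronic energy between the minima at the two ends of the path at B3LYP-D3(BJ)/def2-SVP in the gas phase that comes to -71.2 kcal/mol.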